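Here is today's case, `Brc1ccc([N:8]2[C:1](c3ccccc3)=[CH:6][C:9](=[O:3])[C:10]2=[O:5])cc1>>Brc1ccc(/[N:8]=[C:1](\c2ccccc2)[CH:6]=[C:9]=[O:3])cc1.[C-:10]#[O+:5]`. Start with what you can read off the drawing, atom by atom. What sits on N8? A para-bromophenyl group, and N8 is a ring nitrogen bonded to three carbons: the ring carbon of that group, C1 and C10. What sits on C1? A phenyl group, and C1 is joined by a drawn double bond to C6, which carries one hydrogen. Next to C6 stands C9, a ring carbon with its carbonyl oxygen O3. Then comes C10, with its carbonyl oxygen O5, joined to both C9 and N8. So the two carbonyl groups stand side by side, and C10 is the carbonyl carbon that sits on the nitrogen. Count the ring and you get five members, one nitrogen and four carbons.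

As drawn, from left to right, this step is a loss of carbon monoxide from a pyrrole-2,3-dione to an imidoylketene.

What has to change to get from the left side of the arrow to the right? Two bonds break, N8-C10 and C10-C9, and both of them are bonds to C10. As drawn, no new bond joins two atoms that were unconnected. C10 departs with O5 as the small molecule on the right, and the C10-O5 bond, drawn double in the ring, is drawn triple there. What happens on the nitrogen side? N8 keeps its bromophenyl group and stays attached to C1, and the N8-C1 bond rises to a double bond. C1 keeps its phenyl group, and the C6-C1 bond drops to a single bond. And at the other end? The C9-C6 bond rises to a double bond, C9 keeps O3, and C6 still carries its hydrogen, which gives the ketene end of the product. Is any ring left? Only the benzene rings: the five-membered ring opens, and one open chain runs from the bromophenyl group through N8, C1 and C6 to C9 and O3. One molecule stands on the left, two on the right.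

Now for your question: how far have N8-C10 and C10-C9 come at the saddle point, and where does that place this step among its like?

A bond's progress is the share made of its change in Wiberg bond order from end to end of the path; the energies, electronic, in the gas phase, at B3LYP-D3(BJ)/def2-SVP, count from the minimum at the reactant end of the path. 40.7 kcal/mol is the barrier, +32.8 kcal/mol the reaction energy. The saddle point in numbers: N8-C10 2.12 Å (bond order 0.28) and C10-C9 2.24 Å (bond order 0.26). 73%: so far, on the mean, the two breaking bonds have come at the saddle point; over 193 steps of the class, computed alike, the median is 74%, and the middle eight tenths run from 72% to 77%: this step lies at the lower edge of that span, within a point of its end. Up to a reaction energy of +37.8 kcal/mol, their median, these steps make up the less uphill half, with saddle points at a median of 73%; the other half at 75%: in this class the bonds have come less far at the saddle points of the less uphill steps; this step is of the less uphill half. Beside two other classes computed alike, from the most downhill on, each with its median reaction energy and the median of how far the bonds have come at its saddle points: 383 steps of the kind a 1,3-dipolar cycloaddition of an azimine to an alkyne: -50.3 kcal/mol, 30%; 30 steps of the kind a gas-phase four-centre addition of a single alcohol molecule across the carbonyl group of a ketene: -10.6 kcal/mol, 49%; this step's own class, 193 steps: +37.8 kcal/mol, 74%. Eight of ten or more of the steps of this step's class keep within 3 points of its median; allow for as much on a next step of the class; less far the less uphill that next step is. This step's reaction energy is better taken from ωB97M-V/def2-TZVP, which on the same geometries gives +24.4 kcal/mol. At ωB97M-V/def2-TZVP the median reaction energy for this step's class would be about +29 kcal/mol in place of +37.8 kcal/mol.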